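The forecaster could see the structures, the bonds that change between them, the level and the medium. It could see no number of the calculation. The reaction as drawn is `[CH:3](c1ccc2COC(=O)[C@@H](Cc3ccc(O)cc3)n12)=[O:7].C1[CH:4]=[C:2](CCO1)[N:5]1CCC[C@H]1C(=O)[OH:9]>>c1cc2n(c1[C@H:3]([C@@H:4]1/[C:2](CCOC1)=[N+:5]1\[C@@H](CCC1)C(=O)[O-:9])[OH:7])[C@@H](C(OC2)=O)Cc1ccc(cc1)O`.

As drawn, the step is an addition of a proline enamine to an aldehyde.

What do the structures show? C3 is the formyl carbon of the substrate. C4 is the ring carbon of the pyranone proline enamine that is double-bonded to C2, and C2 bears N5. H9 sits on O9 of the carboxylic acid. In the product C3-C4 is a new bond and the former H9 sits on O7. There N5-C2 is drawn as a double bond, while C2-C4 and O7-C3 are drawn as single bonds. N5 carries a formal positive charge and O9 a formal negative one.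

How high should the barrier be? The forecaster pictured C4 attacking C3 while the acid delivers H9 to O7. The forecaster reasoned that the pyrrole nitrogen would donate into the formyl group and that C3 would be a poorer electrophile than in an ordinary aldehyde. Attack was expected to sacrifice this conjugation. The enamine was expected to be only a moderately strong donor, with its nitrogen in a five-membered ring, but that reason is mistaken, since such a ring makes an enamine a stronger donor. The forecaster argued that these features would raise the barrier relative to simple aldehydes. In the gas phase the forecaster expected charge separation to be costly, and it reasoned that the proton would have to move substantially to neutralise the growing alkoxide. The forecaster judged that a weak contact between the acid and O7 would further lower the energy of the reactants.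

What should the changing bonds measure at the saddle point? The forecaster expected C3-C4 to have a length typical of enamine additions to carbonyls. The forecaster reasoned that H9-O9 would be clearly stretched beyond a normal hydroxyl length, with the proton somewhat nearer O9 or about shared.

Now the height of the barrier.

OrbMol v2 (a neural network potential) produced both geometries and energies.

Barriers start from the partners' complex, as gas-phase electronic energy. The calculation gives a barrier of 15.6 kcal/mol. The blind guess of 15.0 kcal/mol for the barrier ended up 0.6 kcal/mol too low. The start is one located arrangement of the partners, in one conformer, which need not be the lowest.

What does the step yield in energy? The step as a whole carries a reaction energy of -1.9 kcal/mol from start to end of the path.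

How far have the bonds changed at the saddle point? Wiberg bond orders stem from GFN2-xTB. The three bonds drawn as forming or breaking show a C3-C4 bond order of 0.42 in the transition structure, an O7-H9 bond order of 0.32 and an H9-O9 bond order of 0.52. The bonds around the enamine and the formyl group show a C2-C4 bond order of 1.33, an N5-C2 bond order of 1.38 and an O7-C3 bond order of 1.36.

What of the new carbon-carbon bond? The computed saddle point has C3-C4 measuring 2.01 Å in the transition structure. On this distance, the forecast of 2.00 Å for C3-C4 came out 0.01 Å too short. Beside it stands a C3-C4 distance of 1.58 Å at the product end of the path.

Where, finally, is the proton? The bond that H9 forms shows an O7-H9 length of 1.28 Å at the saddle point and an O7-H9 distance of 0.99 Å at the product end. The bond that H9 leaves shows H9-O9 of length 0.99 Å at the reactant end. O7-H9 at the saddle point, 1.28 Å, is longer than H9-O9, 1.12 Å. The blind forecast of 1.18 Å for H9-O9 at the saddle came out 0.06 Å too long. The potential approximates ωB97M-V in def2-TZVPD. The energy of the saddle point was lowered by three tenths of a kcal/mol, to match DFT on like steps. Electronic energies hold no zero-point energy, and a hydrogen moves in this step. Not drawn is a hydrogen bond at the end, from a hydroxyl hydrogen of the substrate to O9.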